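The first thought on seeing the two structures would be of a dipole, the carbon-sulfur-oxygen unit of the one molecule, set against the double bond of the other. The step as drawn is `C[C:1](C)=[S+:9][O-:7].CC(=O)O[C:4]1=[CH:8]CCC1>>CC(=O)O[C@@:4]12CCC[C@@H:8]1[O:7][S:9][C:1]2(C)C`. The step drawn here, read from left to right, is a 1,3-dipolar cycloaddition of a sulfine (a thiocarbonyl oxide) to an alkene. The group on the reacting carbon of the ring sits under the dipole's middle atom, and the ring that holds the reacting double bond points away from that atom. For the atoms involved, partner A is `C[C:1](C)=[S+:9][O-:7]`, which bears C1, O7 and S9, and partner B is `CC(=O)O[C:4]1=[CH:8]CCC1`, which bears C4 and C8. Partner A is drawn with a positive charge on S9 and a negative charge on O7, and C1 carries two methyl groups. In partner B, C4 carries the acetoxy group and C8 carries one hydrogen, and both belong to a five-membered carbon ring. C1-C4 and O7-C8 form in this step, and the product holds a new five-membered ring of C1, C4, C8, O7 and S9. The drawn double bonds C1-S9 and C4-C8 drop to single bonds.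

The forecaster reasoned that C8 would be the electron-rich end of the alkene. The forecaster thought that C4 could carry positive charge with help from the acetoxy oxygen. In the forecaster's view O7 was the electron-rich end of the sulfine and C1 its electron-poor end. The forecaster concluded that joining C1 to C4 and O7 to C8 was the electronically less natural pairing, which should give a barrier above that of an ideally matched addition. The forecaster argued that O7 should approach C8 ahead of the other contact, since that would leave positive charge on C4 and negative charge on the sulfur-carbon unit. The two methyl groups on C1 and the quaternary ring-fusion carbon forming at C4 were thought to hold the carbon-carbon contact back. The oxygen-carbon distance should therefore be the shorter of the two at the transition state, and the carbon-carbon distance should stay long. The transition state as a whole was expected to be central, sitting roughly midway between the two ends of the path.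

Now to the calculation, where barriers are counted from the separated molecules; unless something else is named they are given in electronic energy, in the gas phase, at ωB97X-D/def2-TZVP//B3LYP-D3(BJ)/def2-SVP. The step as a whole carries a reaction energy in electronic energy between the separate, relaxed molecules of the two sides at ωB97X-D/def2-TZVP//B3LYP-D3(BJ)/def2-SVP in the gas phase that comes to -27.2 kcal/mol. Turning to the frontier orbitals of the separate partners, the gap from the HOMO of partner B to the LUMO of partner A at B3LYP-D3(BJ)/def2-SVP, 4.6 eV, is smaller than the gap from the HOMO of partner A to the LUMO of partner B at B3LYP-D3(BJ)/def2-SVP, 6.2 eV. The saddle point that joins the two sides has a single imaginary frequency of 424i cm-1. In that motion, of the stretching of the two forming bonds in the imaginary mode, C1-C4 makes up 59%. From end to end, the path runs in one stage.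

What does it cost to reach this point? Bringing each partner into its saddle-point shape has a price, and the electronic distortion energy of partner B at B3LYP-D3(BJ)/def2-SVP in the gas phase, 13.3 kcal/mol, is smaller than that of partner A, 18.1 kcal/mol. Against this distortion stands an electronic interaction energy of -17.3 kcal/mol between the two distorted partners at the transition state at B3LYP-D3(BJ)/def2-SVP in the gas phase. The climb from the separated molecules comes out as a barrier of 14.0 kcal/mol in electronic energy above the separated molecules at B3LYP-D3(BJ)/def2-SVP in the gas phase. Its counterpart is a barrier of 27.6 kcal/mol in electronic energy above the separated molecules at ωB97X-D/def2-TZVP//B3LYP-D3(BJ)/def2-SVP in the gas phase. The blind forecast of 24.0 kcal/mol for the barrier in electronic energy above the separated molecules at ωB97X-D/def2-TZVP//B3LYP-D3(BJ)/def2-SVP in the gas phase came out 3.6 kcal/mol too low.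

The geometry of the saddle point comes next, beginning with the carbon-carbon contact: the optimised structure has a C1-C4 distance of 2.31 Å at the transition state. The forecast of 2.45 Å for C1-C4 came out 0.14 Å too long, which counts as a hit. Across the forming ring, the same structure has an O7-C8 distance of 2.13 Å. The forecast of 2.05 Å for O7-C8 came out 0.08 Å too short, which counts as a hit. For comparison, the product end of the path has a C1-C4 distance of 1.57 Å at the product end of the path and an O7-C8 distance of 1.43 Å.

Distances alone leave open how much bonding has changed, and for that question the charges are IAO charges and the bond orders are of Wiberg's kind, in the IAO basis, at B3LYP-D3(BJ)/def2-SVP. The two forming bonds stand at a C1-C4 bond order of 0.34 at the transition state and an O7-C8 bond order of 0.33. Among the bonds already present in the partners, the saddle point shows a C1-S9 bond order of 1.26, a C4-C8 bond order of 1.44 and an S9-O7 bond order of 1.12. For the forming pair, C1-C4 has covered 35% of the way to its product bond order, and O7-C8 has covered 34% of the way to its product bond order. The structure has a synchronicity of 0.98 at the transition state. Averaged over the pair, the two forming bonds have made 35% of their change in bond order on average at the transition state. As to the place of the saddle point along the path, the blind forecast that the transition state would be central does not hold: the transition state is early.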